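The question: what happens in the step `C/[CH:8]=[C:7](/C)[C:4](=O)[CH:1]=O>>C[CH:8]([CH:1]=O)[C:7](C)=[C:4]=O`, and what is its barrier in two kinds of calculation on one set of geometries?

In the reactant `C/[CH:8]=[C:7](/C)[C:4](=O)[CH:1]=O`, C4 is a ketone carbon: it bears a doubly bonded oxygen and stands between C1 and C7. C1 is an aldehyde carbon, with a doubly bonded oxygen and one hydrogen. C7 bears a methyl group and is doubly bonded to C8, which bears a methyl group and one hydrogen. By its class are meant the steps of two public data sets, computed anew, that share its pattern of bonds formed, broken and changed in order between the same elements.

The two carbonyl groups of the reactant are directly bonded through C4-C1, and the alkene is joined to the ketone carbon, so the chain runs from the aldehyde through the ketone to the carbon-carbon double bond. Reactant and product are isomers, and both are open chains. The step carries the formyl group, C1 with its oxygen and hydrogen, from C4 to C8. C4-C1 breaks and C1-C8 forms: one bond is lost and one new bond is made. C7-C8 drops to a single bond, and C4-C7 rises to a double bond. C4, C7 and C8 form a three-carbon chain on both sides, with C7 in the middle, and C1 ends up at the opposite end of this chain from where it stood. No carbon-hydrogen bond breaks, and neither carbon-oxygen double bond is among the bonds that change. At the saddle point, the reacting atoms C1, C4, C7 and C8 form a ring of four atoms. The product `C[CH:8]([CH:1]=O)[C:7](C)=[C:4]=O` is a ketene: C4 now bears only its oxygen and C7, each by a double bond, and C8 is a saturated carbon bearing a methyl group, one hydrogen and the formyl group.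

Counted from the minimum at the reactant end of the path: electronic energies, gas phase, geometries from B3LYP-D3(BJ)/def2-SVP throughout. This step's barrier is 64.7 kcal/mol at B3LYP/def2-SVP and 64.4 kcal/mol at B3LYP-D3(BJ)/def2-SVP: it moves by -0.3 kcal/mol. Eight of ten of the 808 steps of its class computed alike show a move between -1.4 kcal/mol and +0.4 kcal/mol, with a median of -0.4 kcal/mol: this step lies inside that span. A small median move, -0.4 kcal/mol: what counts on a next step of this class computed alike is the allowance, 1.0 kcal/mol around the barrier at B3LYP/def2-SVP with the median added: it held in eight of ten or more of these steps. On this step itself 64.7 kcal/mol with the median added gives 64.3 kcal/mol, 0.1 kcal/mol from the 64.4 kcal/mol at B3LYP-D3(BJ)/def2-SVP: within that allowance; without the median added the miss is 0.3 kcal/mol; this step is itself among the 808 steps counted.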